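`c1(C)cc(cc(C)[c:7]1[NH:2][C:4]([CH2:1][C:5](C)(C)C)=[O:6])N1CCCCc2c1ccc(c2)F`

A: The part that moves is the link between carbonyl carbon C4 and nitrogen N2, in this molecule: `c1(C)cc(cc(C)[c:7]1[NH:2][C:4]([CH2:1][C:5](C)(C)C)=[O:6])N1CCCCc2c1ccc(c2)F`

B: The step is a rotation about the carbon-nitrogen bond of an N-aryl amide.

A: Read me the groups on those two atoms.

B: N2 carries H2 and the ring carbon C7, and methyl groups sit on both ring carbons beside C7. Opposite C7, that ring bears the nitrogen of a second ring system, which is fused to a fluorine-bearing benzene ring. C4 carries O6 and C1, and C1 leads on to C5, which holds three methyl groups.

A: Where do the numbers come from?

B: The origin of both energies and geometries is OrbMol v2, which is a neural network potential.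

A: First the blind forecast, then the calculation.

B: The forecaster, holding only the drawing and the motion, traced the barrier mainly to the lost donation from the lone pair of N2 into the carbonyl. The start looked like the less favoured rotamer, with H2 on the side of O6 and C7 beside the acyl arm through C1, while the end looked like the usual secondary amide arrangement, and the motion was judged downhill overall. The two methyl groups beside C7 seemed to force the ring almost perpendicular to the amide plane, leaving the lone pair to the carbonyl much as in an alkyl amide, and the ring amine was thought to matter little through a twisted ring. Starting from the strained form, the forecaster reasoned, removed its excess energy from the cost of the lost donation. Crowding between the aryl group and the acyl arm was judged to hurt the start somewhat more than the saddle, where the nitrogen pyramidalised and the groups splayed apart. At the saddle, C4-N2 was pictured losing its partial double bond character and stretching toward a single bond between a carbonyl carbon and an amine nitrogen.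

A: What did the calculation find for the energy of the path?

B: Energies are gas-phase electronic energy, measured from the starting form. The path crosses a saddle point 17.3 kcal/mol above the start. A single starting conformer underlies the barrier.

A: How did the forecast do on that figure?

B: For the barrier the forecast came to 15.0 kcal/mol, 2.3 kcal/mol too low.

A: And how do the two ends compare?

B: End minus start is 0.6 kcal/mol, too little to call one the lower.

A: Which atoms change sides along the way?

B: H2 and C7 trade places: H2 is on the side of O6 in the first minimum, C7 in the second minimum. The torsion angle O6-C4-N2-H2 is about 0° in the first minimum, 55° at the saddle and about 180° in the second minimum. The dihedral angle O6-C4-N2-C7 runs from about 180° through -63° at the saddle point to about -5°. At the transition state both groups on N2 lean toward O6, one on each face of the carbonyl plane.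

A: What happens to the moving bond itself?

B: C4-N2 is 1.37 Å in the first minimum, 1.46 Å at the saddle point and 1.37 Å in the second minimum. The guess of 1.44 Å for the axis at the transition state proved 0.02 Å too short.

A: What do the nitrogen and the carbonyl do meanwhile?

B: The sum of the three bond angles at N2 moves from 360° through about 325° at the saddle point to 360°. C4-O6 is 1.22 Å in the first minimum, 1.20 Å at the transition state and 1.22 Å in the second minimum.

A: Does the acyl arm take part?

B: C4-C1 turns as well on the way. The dihedral angle N2-C4-C1-C5 reads -174° at the transition state, against about -115° in the first minimum and about 165° in the second minimum.

A: What did the model behind these energies learn from?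

B: The potential imitates ωB97M-V with def2-TZVPD.

A: Does C4-N2 have a second way round?

B: Only one of the two paths over the top was calculated.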